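Question: for the addition of `N[CH:4]=O` to `C/[CH:5]=[NH+:1]/[CH-:2]O` giving `C[CH2:5][NH:1][CH:2](O)[C:4](N)=O`, how high is the barrier, how long are C2-C4 and C4-H4 at the transition state, and where on the path does that transition state lie?

The forecaster could see the drawn structures, the list of bonds that change, the method and the medium. It could see no energy, no optimised geometry and no bond order. To fix the names, partner A is `C/[CH:5]=[NH+:1]/[CH-:2]O`, which bears N1, C2 and C5, and partner B is `N[CH:4]=O`, which bears C4 and H4. As drawn, C2 carries the formal negative charge and a hydroxyl group, N1 carries the formal positive charge, and C5 carries a methyl group. On the other molecule C4 is the carbonyl carbon, bonded to an amino group, to oxygen and to H4. In the product C2 is bonded to C4, and the former H4 sits on C5.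

The forecaster reasoned that C2 would attack the carbonyl carbon C4. It reasoned that H4 would be handed over to C5 as C4 pyramidalizes. The forecaster thought that neither event could go through alone, and it expected one transition state with both in progress. The forecaster judged the ylide carbon to be very nucleophilic and the carbonyl carbon to be a good acceptor, so it expected the new carbon-carbon contact to be beyond a single bond yet inside van der Waals distance. Stretching the strong formyl bond to H4 was thought to be the costly part, so that bond should be lengthened only moderately. For the barrier, the forecaster argued that the high energy of the ylide would help, while it thought that the stretch of the bond to H4 and the shift of charge within the amide group would cost energy. The forecaster concluded that the transition state would sit midway between the complex and the product.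

Geometry comes before energy. The optimised saddle point has C2-C4 measuring 2.04 Å at the transition state, against C2-C4 measuring 1.54 Å at the product end of the path. The blind forecast of 2.05 Å for C2-C4 at the transition state was 0.01 Å too long, which counts as a hit. The bond that gives up the hydrogen starts with C4-H4 measuring 1.12 Å at the reactant end of the path, and the calculation finds C4-H4 measuring 1.24 Å at the transition state. On this length, the forecast of 1.30 Å for C4-H4 was 0.06 Å too long, which counts as a hit. The receiving end of the transfer shows C5-H4 measuring 1.72 Å.

Next the height of the saddle point, which needs a convention: unless something else is named, an energy here is an electronic energy at M06-2X/def2-TZVP on geometries from B3LYP-D3(BJ)/def2-SVP in the gas phase, and a barrier is counted from the complex of the two partners. The distorted partners can be taken apart, and the 21.7 kcal/mol of electronic energy to distort partner A, the 14.4 kcal/mol of electronic energy to distort partner B and the electronic interaction energy of -29.4 kcal/mol between them add up to the barrier of 6.7 kcal/mol in electronic energy above the separated molecules at B3LYP-D3(BJ)/def2-SVP in the gas phase. From the other starting point the climb comes out as a barrier of 16.0 kcal/mol in electronic energy above the complex of the two partners at M06-2X/def2-TZVP//B3LYP-D3(BJ)/def2-SVP in the gas phase. The blind forecast of 24.0 kcal/mol for the barrier in electronic energy above the complex of the two partners at M06-2X/def2-TZVP//B3LYP-D3(BJ)/def2-SVP in the gas phase was 8.0 kcal/mol too high. The whole step comes with a -59.1 kcal/mol reaction energy in electronic energy between the minima at the two ends of the path at M06-2X/def2-TZVP//B3LYP-D3(BJ)/def2-SVP in the gas phase.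

What remains is how far the bonds have come at the saddle point. For this, charges are IAO charges and bond orders are Wiberg bond orders in the IAO basis, at B3LYP-D3(BJ)/def2-SVP. The computed orders show that C2-C4 has covered 44% of the way to its product bond order at the transition state and that C4-H4 has covered 26% of the way to its product bond order. For the hydrogen's new bond, C5-H4 has covered 25% of the way to its product bond order. Over the set, the three forming and breaking bonds have made 32% of their change in bond order on average. As to the place of the saddle point on the path, the blind forecast that the transition state would be central does not hold: this is an early transition state.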